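The forecaster could see the two drawn structures, the bonds that change, the level and the medium, and it could see no number of the calculation. The reaction as drawn is `C[S:7]C.Cc1ccc([CH2:9][Br:3])cc1>>Cc1ccc([CH2:9][S+:7](C)C)cc1.[Br-:3]`. As drawn, from left to right, this step is a bimolecular alkylation of a sulfide by an alkyl halide to a sulfonium salt. Partner A is `C[S:7]C`, which bears S7, and partner B is `Cc1ccc([CH2:9][Br:3])cc1`, which bears Br3 and C9. S7 carries two methyl groups. C9 is the methylene carbon on the ring, it carries Br3, and a methyl group stands opposite it on the same ring. Going from left to right, the S7-C9 bond forms and the C9-Br3 bond breaks. Two neutral molecules end up as a sulfonium cation and a bromide anion.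

The forecaster reasoned that the aryl ring on C9 would spread the partial positive charge at the transition state. It reasoned that the methyl group on the ring would add a small push to that effect. It thought that bromide would tolerate a long and part-broken bond. A diffuse lone pair on sulfur should give a long forming bond at the transition state. The polar medium should stabilise the separating charges and should pull the transition state toward the middle of the path. The forecaster concluded that the ring and the medium would place the transition state centrally. It expected the C9-Br3 bond and the S7-C9 bond to have about equal lengths at that point. It expected the benzylic position to bring the barrier down, and it guessed one figure for the climb from the pre-reaction complex.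

Now the calculation, beginning with the bonds themselves. The carbon-bromine bond is the one to look at to start with. The path opens with C9-Br3 measuring 2.03 Å at the reactant end of the path, and the saddle point has C9-Br3 measuring 2.63 Å at the transition state. The forecast of 2.45 Å for C9-Br3 is 0.18 Å shorter than the calculated value. The sulfur-carbon bond is next. The path closes with S7-C9 measuring 1.86 Å at the product end of the path, and the saddle point has S7-C9 measuring 2.73 Å at the transition state. The forecast of 2.45 Å for S7-C9 is 0.28 Å shorter than the calculated value. The three reacting atoms at the saddle point show an angle S7-C9-Br3 of 160° at the transition state.

By bond order is meant the Wiberg bond order in the IAO basis, by charge the IAO charge, at B3LYP-D3(BJ)/ma-def2-SVP (with p functions on hydrogen). How far has each bond come at the saddle point? The structure there has S7-C9 with a bond order of 0.23 at the transition state and C9-Br3 with a bond order of 0.37. S7-C9 has covered 25% of the way to its product bond order, and C9-Br3 has covered 60% of the way to its product bond order. The two forming and breaking bonds have made 43% of their change in bond order on average. The blind forecast that the transition state would be central holds: the saddle point is central. Setting the two bonds side by side, at the transition state, S7-C9 is less advanced than C9-Br3. The path has a single stage.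

And where does the charge go? On the sulfur, the path opens with S7 with a charge of 0.04 e at the reactant end of the path and then comes to S7 with a charge of 0.21 e at the transition state. On the bromine, it opens with Br3 with a charge of -0.17 e at the reactant end of the path and then comes to Br3 with a charge of -0.68 e at the transition state. Counted by whole molecules, partner A has given up 0.22 e of charge at the transition state, and partner B has taken up 0.22 e of charge at the transition state.

Now the energy. Barriers are counted from the complex of the two partners; the geometries were optimised in that medium too; unless something else is named they are given in free energy (low modes after Grimme, 1 M), in a conductor-like polarizable continuum model of acetonitrile, at ωB97M-V/def2-TZVP//B3LYP-D3(BJ)/ma-def2-SVP (with p functions on hydrogen). What is the balance between the two ends of the step? The calculation gives a reaction energy of -9.1 kcal/mol in free energy (low modes after Grimme, 1 M) between the minima at the two ends of the path at ωB97M-V/def2-TZVP//B3LYP-D3(BJ)/ma-def2-SVP (with p functions on hydrogen) in a conductor-like polarizable continuum model of acetonitrile.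

How much does the medium matter to the climb? Going from the gas phase to a conductor-like polarizable continuum model of acetonitrile at B3LYP-D3(BJ)/ma-def2-SVP (with p functions on hydrogen), both on the geometries optimised in a conductor-like polarizable continuum model of acetonitrile, in electronic energy, lowers the barrier, counted from the complex of the two partners, by 10.8 kcal/mol. For comparison, going from the gas phase to a conductor-like polarizable continuum model of dichloromethane at B3LYP-D3(BJ)/ma-def2-SVP (with p functions on hydrogen), both on the geometries optimised in a conductor-like polarizable continuum model of acetonitrile, in electronic energy, lowers the barrier, counted from the complex of the two partners, by 9.4 kcal/mol. Likewise, going from the gas phase to a conductor-like polarizable continuum model of water at B3LYP-D3(BJ)/ma-def2-SVP (with p functions on hydrogen), both on the geometries optimised in a conductor-like polarizable continuum model of acetonitrile, in electronic energy, lowers the barrier, counted from the complex of the two partners, by 11.0 kcal/mol.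

Last comes the climb itself. With the saddle point and the minima on both sides kept as optimised at B3LYP-D3(BJ)/ma-def2-SVP (with p functions on hydrogen), the barrier in free energy (low modes after Grimme, 1 M) above the complex of the two partners in a conductor-like polarizable continuum model of acetonitrile comes to 7.6 kcal/mol at B3LYP-D3(BJ)/ma-def2-SVP (with p functions on hydrogen), 7.9 kcal/mol at B3LYP-D3(BJ)/def2-TZVP, 11.9 kcal/mol at PBE0-D3(BJ)/def2-TZVP, 15.5 kcal/mol at ωB97X-D/def2-TZVP and 15.8 kcal/mol at ωB97M-V/def2-TZVP. The blind forecast of 21.0 kcal/mol for the barrier in free energy (low modes after Grimme, 1 M) above the complex of the two partners at ωB97M-V/def2-TZVP//B3LYP-D3(BJ)/ma-def2-SVP (with p functions on hydrogen) in a conductor-like polarizable continuum model of acetonitrile lies 5.2 kcal/mol over the calculated value.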